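Student: How high is the barrier for this step, and what do the changing bonds look like at the saddle point?

Tutor: Let us begin where the forecaster began, with the structures alone: `C1CN(C(=O)[C@@H](N2CC[C@@H](C2=O)NS(=O)(=O)c2sc(cc2)-c2s[c:8](nn2)[Cl:9])C)CCO1.C[NH:2]C>>C1COCCN1C([C@@H](N1CC[C@H](NS(=O)(=O)c2sc(cc2)-c2nn[c:8](s2)[NH+:2](C)C)C1=O)C)=O.[Cl-:9]`. The forecaster thought that C8 was strongly activated, sitting between the ring sulfur and a ring nitrogen. The change drawn is an attack of a neutral amine at a heteroaryl carbon that carries chlorine. In the drawing C8 carries Cl9, and N2 carries a hydrogen and two methyl groups. In the products C8-N2 has formed, C8-Cl9 has broken, N2 bears a positive charge and Cl9 is a chloride ion.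

The forecaster reasoned that the ring nitrogen next to C8 could take up the negative charge pushed into the ring. It argued that the sulfonyl-bearing thiophene would add a little more activation. The forecaster judged the gas phase to be the main difficulty. It reasoned that two neutral molecules would have to separate charge there with nothing to stabilise it. The forecaster expected that cost to show in the barrier. It thought the attraction between the two molecules would offset part of that cost. It thought the hydrogen on N2 could also give useful electrostatic stabilisation. The forecaster pictured a transition state with C8-N2 longer than a finished bond. It expected C8-Cl9 to be clearly stretched beyond its length in the substrate.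

Now we can put numbers on those questions. The energies and structures were produced by OrbMol v2, which is a neural network potential. Counting starts at the separate molecules, with gas-phase electronic energy. The height of the step comes next: the computation shows a 19.8 kcal/mol barrier. The blind forecast of 24.0 kcal/mol for the barrier turned out 4.2 kcal/mol too high. The path was followed from one initial conformer.

Now look at the two partners. GFN2-xTB gave both the charges and the Wiberg bond orders. In the calculation, the substrate has taken up electron density at the transition state, and the dimethylamine has given up electron density at the saddle point. How far have the two bonds changed at the saddle point? The optimised structure shows C8-N2 with a bond order of 0.67 at the transition state, alongside C8-Cl9 with a bond order of 0.84.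

Turn to the distances, beginning with the bond that forms. The geometry has a C8-N2 length of 1.67 Å in the transition structure. The guess of 1.65 Å for C8-N2 turned out 0.02 Å too short. For comparison, there is a C8-N2 distance of 1.46 Å at the path's end.

The other bond remains. Here we have C8-Cl9 of length 1.71 Å at the path's reactant end, and beside it a C8-Cl9 distance of 1.86 Å in the transition structure. The forecast of 2.12 Å for C8-Cl9 turned out 0.26 Å too long. The potential approximates ωB97M-V/def2-TZVPD. A correction fitted to DFT on like steps lowered the energy of the saddle point by three tenths of a kcal/mol.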